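Question: which bonds does the step `C/[C:4](=[N:3]\c1cccc(F)c1)[O:6][c:7]1ccccc1>>C[C:4]([N:3](c1cccc(F)c1)[c:7]1ccccc1)=[O:6]` make and break, and what does its class say for a further step?

As drawn, from left to right, this step is a Chapman rearrangement.

C4 carries a methyl group, is double-bonded to N3 and is single-bonded to O6. Besides C4, N3 carries a six-membered aromatic ring with a fluorine atom meta to the ring carbon bonded to N3. O6 links C4 to C7. C7 is a carbon of an unsubstituted phenyl ring, bonded to its two ring neighbours and bearing no hydrogen. The reactant is an imidate with a phenoxy group on C4. The product is an amide: C4 is its carbonyl carbon, O6 its carbonyl oxygen, and N3 bears the acetyl group and two aromatic rings. The two molecules are neutral isomers, and neither carries a formal charge. On the product side C7-N3 is new, and C7-O6 is gone: C7 passes from O6 to N3. As drawn, O6-C4 rises to a double bond and C4-N3 drops to a single bond. N3 has two neighbours in the reactant and three in the product. O6 has two neighbours in the reactant and one in the product.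

The energies are electronic, in the gas phase; reaction energies are differences between the reactant and the product, each at its lowest located minimum; both levels are run on one set of geometries, from B3LYP-D3(BJ)/def2-SVP. From M06-2X/def2-TZVP to ωB97M-V/def2-TZVP this step's reaction energy goes from -13.2 kcal/mol to -14.3 kcal/mol; that is a shift of -1.1 kcal/mol. In this class, with 151 steps counted, shifts run from -1.7 kcal/mol to -0.7 kcal/mol in eight cases of ten, with a median of -1.2 kcal/mol; this step, one of those counted, lies inside that span. Given a further step of the class, its reaction energy at M06-2X/def2-TZVP less 1.2 kcal/mol stands for the one at ωB97M-V/def2-TZVP, allowing 0.5 kcal/mol (how far that span reaches from its median); such a margin covers the move from one level to the other and says nothing of the error left at the second. Applied to this step, the rule turns -13.2 kcal/mol into -14.4 kcal/mol (less 1.2 kcal/mol), against -14.3 kcal/mol at ωB97M-V/def2-TZVP, 0.1 kcal/mol away, inside the margin.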